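What did the forecaster have to go on? Only the drawn structures, the level and the medium. The neutral starting compound `C[CH:2](C)[O:6][NH:7]C(N)=O` and the charge-separated product `C[CH:2](C)[N@H+:7](C(N)=O)[O-:6]` lay open to it, along with the two bonds that change. It saw no length, no energy and no charge. In the drawing, the isopropyl carbon C2 sits on O6, and O6 is joined to N7, which bears the carbamoyl group. C2-O6 breaks and C2-N7 forms, while O6 and N7 stay joined. In the product N7 carries a formal positive charge and O6 a formal negative one.

From this the forecaster reasoned that a product with separated charges and no surrounding medium would lie well above the starting compound. It reasoned that the transition state should therefore be late. The forecaster thought that the two methyl groups on C2 would let this carbon carry partial positive charge, and that this would ease the stretching of the bond to oxygen. It expected the carbamoyl group to weaken the nitrogen as a partner for the migrating carbon. The barrier was expected to contain the price of stretching one bond while the other is only partly made, with the charge separation on top. For the geometry the forecaster expected the forming bond to be somewhat shorter than the breaking one.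

What has to be known first is the geometry at the saddle point. The optimised structure there has C2-N7 at 1.94 Å at the transition state, on the way to C2-N7 at 1.54 Å at the product end of the path. The blind forecast of 1.92 Å for C2-N7 at the transition state was 0.02 Å too short, which counts as a hit. And the bond to oxygen? It starts with C2-O6 at 1.45 Å at the reactant end of the path, and at the saddle point the calculation finds C2-O6 at 2.06 Å at the transition state. On this distance, the forecast of 2.05 Å for C2-O6 was 0.01 Å too short, which counts as a hit.

Is this really one saddle point on one continuous path? The frequency analysis shows a single imaginary frequency of 838i cm-1, and the path has a single stage.

How high does it lie? An energy needs a convention: energies are given in electronic energy at ωB97M-V/def2-TZVP//B3LYP-D3(BJ)/def2-SVP in the gas phase, unless something else is named, and a barrier is counted from the minimum at the reactant end of the path. The climb comes out as a 72.6 kcal/mol barrier in electronic energy above the minimum at the reactant end of the path at ωB97M-V/def2-TZVP//B3LYP-D3(BJ)/def2-SVP in the gas phase. The blind forecast of 47.0 kcal/mol for the barrier in electronic energy above the minimum at the reactant end of the path at ωB97M-V/def2-TZVP//B3LYP-D3(BJ)/def2-SVP in the gas phase was 25.6 kcal/mol too low.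

The remaining question is how far the bonds have come at the top. Here bond orders are Wiberg bond orders in the IAO basis and charges are IAO charges, at B3LYP-D3(BJ)/def2-SVP. By that measure C2-N7 has made 44% of its change in bond order at the transition state, and C2-O6 has made 74% of its change in bond order. Over both bonds, the two forming and breaking bonds have made 59% of their change in bond order on average. As to where the saddle point stands along the path, the blind forecast that the transition state would be late does not hold: the saddle point is central.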